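The bonds to be made in `O=[N+]([O-])c1ccc([C:6]#[N+:7][CH2-:1])cc1.C[N:2]=[CH2:4]>>C[N:2]1[CH2:1][N:7]=[C:6](c2ccc([N+](=O)[O-])cc2)[CH2:4]1` are C6-C4 and C1-N2. C4-N2 drops to a single bond, C6-N7 drops from a triple to a double bond, and no bond is drawn as breaking. The two new bonds join the ends of the two molecules: the methylene end C1 of the nitrile ylide, bound to N7, meets N2 of the imine, which also bears a methyl group, and C6, which carries the benzene ring, meets the methylene end C4. The product on the right is a ring of five atoms, and the nitro group stands unchanged on the benzene ring on both sides. The step drawn here, read from left to right, is a 1,3-dipolar cycloaddition of a nitrile ylide to an imine.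

The saddle point between these two sides and the minima on both sides of it were optimised at B3LYP-D3(BJ)/def2-SVP in the gas phase; each further level discussed here is a single point on those structures. Throughout, unless something else is named, an energy here is an electronic energy at B3LYP-D3(BJ)/def2-SVP in the gas phase, and a barrier is counted from the separated molecules. How high is the barrier at the level of the geometry, and what does each single point assign to the same structures? What energy separates the two sides of the drawn reaction at each level? By how much does each single point differ from the level of the geometry?

Starting from the level of the geometry, the step has a 3.0 kcal/mol barrier in electronic energy above the separated molecules at B3LYP-D3(BJ)/def2-SVP in the gas phase. The next single point yields an 8.0 kcal/mol barrier in electronic energy above the separated molecules at B3LYP/6-31G(d)//B3LYP-D3(BJ)/def2-SVP in the gas phase. The remaining three levels share one basis set, and the first of them yields a 3.3 kcal/mol barrier in electronic energy above the separated molecules at PBE0-D3(BJ)/def2-TZVP//B3LYP-D3(BJ)/def2-SVP in the gas phase. The second of these has a 5.9 kcal/mol barrier in electronic energy above the separated molecules at M06-2X/def2-TZVP//B3LYP-D3(BJ)/def2-SVP in the gas phase. The third has a 6.4 kcal/mol barrier in electronic energy above the separated molecules at ωB97X-D/def2-TZVP//B3LYP-D3(BJ)/def2-SVP in the gas phase.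

Now the energy between the two sides, taken in the same sequence. The calculation opens with a reaction energy in electronic energy between the separate, relaxed molecules of the two sides at B3LYP-D3(BJ)/def2-SVP in the gas phase that comes to -65.1 kcal/mol. The next single point returns a reaction energy in electronic energy between the separate, relaxed molecules of the two sides at B3LYP/6-31G(d)//B3LYP-D3(BJ)/def2-SVP in the gas phase that comes to -60.1 kcal/mol. Among the three levels with the common basis set, the sequence begins with a reaction energy in electronic energy between the separate, relaxed molecules of the two sides at PBE0-D3(BJ)/def2-TZVP//B3LYP-D3(BJ)/def2-SVP in the gas phase that comes to -71.0 kcal/mol. Then comes a reaction energy in electronic energy between the separate, relaxed molecules of the two sides at M06-2X/def2-TZVP//B3LYP-D3(BJ)/def2-SVP in the gas phase that comes to -67.7 kcal/mol. The sequence closes with a reaction energy in electronic energy between the separate, relaxed molecules of the two sides at ωB97X-D/def2-TZVP//B3LYP-D3(BJ)/def2-SVP in the gas phase that comes to -69.1 kcal/mol.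

What remains is the difference between each single point and the level of the geometry, again in the same sequence of barriers. To begin, set against B3LYP-D3(BJ)/def2-SVP, B3LYP/6-31G(d)//B3LYP-D3(BJ)/def2-SVP raises the barrier, counted from the separated molecules, by 5.0 kcal/mol, both in electronic energy in the gas phase. Next, set against B3LYP-D3(BJ)/def2-SVP, PBE0-D3(BJ)/def2-TZVP//B3LYP-D3(BJ)/def2-SVP moves the barrier, counted from the separated molecules, by 0.3 kcal/mol, which counts as about the same, both in electronic energy in the gas phase. Then, set against B3LYP-D3(BJ)/def2-SVP, M06-2X/def2-TZVP//B3LYP-D3(BJ)/def2-SVP raises the barrier, counted from the separated molecules, by 2.9 kcal/mol, both in electronic energy in the gas phase. And for the remaining level, set against B3LYP-D3(BJ)/def2-SVP, ωB97X-D/def2-TZVP//B3LYP-D3(BJ)/def2-SVP raises the barrier, counted from the separated molecules, by 3.4 kcal/mol, both in electronic energy in the gas phase.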